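Two new bonds have to be made in `N#C[C:6]#[N+:3][O-:2].N#C/[CH:9]=[CH:1]/Cl>>N#C[C:6]1=[N:3][O:2][C@@H:9](C#N)[C@@H:1]1Cl`: C6-C1 and O2-C9. What has to be broken? No bond breaks outright: each pair of atoms bonded in the reactants stays bonded in the product. C6-N3 drops to a double bond, and C1-C9 drops to a single bond.

Now look at the two partners. On the left you have a nitrile oxide, a chain of C6, N3 and O2. It has a cyano group on C6, a triple bond from C6 to N3, a formal positive charge on N3 and a formal negative charge on O2. Its partner is an alkene with one hydrogen on each of its two carbons: C9 bears a cyano group and C1 bears a chlorine, and the two groups are drawn trans across the double bond.

What do the ends of the chain do? You can read that off the product. C6 and O2 each take one alkene carbon: O2 joins C9, the carbon with the cyano group, and C6 joins C1, the carbon with the chlorine. Count the ring in the product: C6, N3, O2, C9 and C1, five atoms, with a double bond between C6 and N3.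

And where are the substituents now? The chlorine stays on C1, a ring carbon next to C6, and the cyano group of the alkene stays on C9, next to O2. The other cyano group stays on C6. The product as drawn has no formal charges, and C9 and C1 are its two stereocentres.

How high is the barrier to this step? No structure was relaxed in a solvent: each number there rests on single points at the gas-phase geometries and is set against the gas phase; energies are electronic, at B3LYP-D3(BJ)/def2-SVP, the barrier counted from the complex of the two partners; 0.5 kcal/mol or less counts as about the same. For this ring closure the calculation finds a barrier of 17.9 kcal/mol in the gas phase. The saddle point in question is the one where the reacting atoms C6, N3, O2, C9 and C1 form a ring of five atoms. Acetonitrile raises the barrier by 0.1 kcal/mol in the conductor-like model and lowers it by 0.3 kcal/mol in SMD: both count as about the same as in the gas phase. Toluene raises the barrier by 0.1 kcal/mol in the conductor-like model and raises it by 0.5 kcal/mol in SMD: both count as about the same as in the gas phase. Between the two solvents in the conductor-like model the barrier differs by 0.0 kcal/mol, which counts as about the same. By charge is meant the IAO charge. The labelled atoms are C6, N3 and O2 of the nitrile oxide and C9 and C1 of the alkene, and at them C6-C1 and O2-C9 form, C6-N3 drops to a double bond and C1-C9 drops to a single bond. Signs aside, the labelled atoms bear 0.19 e less charge at the transition state than at the reactant end of the path. Of every 100 steps computed alike whose labelled atoms bear over 0.10 e less charge, signs aside, at the transition state, acetonitrile in the conductor-like model lowers the barrier in 31, leaves it about the same in 36 and raises it in 33: this step is one of the 36 with about the same barrier; in SMD acetonitrile leaves this step's barrier about the same.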